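`O=[CH:3][NH:1][CH2:4][OH:6]`

A formyl group and a hydroxymethyl group both sit on the nitrogen N1 in `O=[CH:3][NH:1][CH2:4][OH:6]>>[NH:1]=[CH2:4].O=[CH:3][OH:6]`. What is called its class here: steps of two public data sets, computed anew, whose bonds form, break and change in order between the same elements and in the same pattern as this one's. The reactant is an open-chain, uncharged formamide. C3 is the formyl carbon: it bears one hydrogen, a doubly bonded oxygen that carries no label, and N1. N1 bears one hydrogen beside its bonds to C3 and C4. C4 is a methylene carbon with two hydrogens, and it holds the hydroxyl oxygen O6, which bears one hydrogen of its own. Neither C3 nor C4 carries a carbon substituent, and the four reacting atoms are linked in the sequence C3, N1, C4, O6. Two bonds break, N1-C3 and C4-O6. One new bond forms, C3-O6, and it joins the two ends of that sequence. C4-N1 rises to a double bond. At the saddle point the reacting atoms form a ring of four atoms: C3, N1, C4 and O6. No hydrogen changes its atom in the step as drawn, and the unlabelled oxygen stays doubly bonded to C3. One molecule gives two. The products are methanimine `[CH2:4]=[NH:1]`, a neutral imine whose N1 bears one hydrogen and whose C4 bears two, and formic acid `O=[CH:3][OH:6]`, whose C3 bears the hydroxyl oxygen O6 where N1 stood, beside its hydrogen and its doubly bonded oxygen. On geometries from B3LYP-D3(BJ)/def2-SVP throughout: electronic energies in the gas phase, with barriers from the minimum at the reactant end of the path. Between B3LYP/def2-SVP and B3LYP-D3(BJ)/def2-SVP this step's barrier moves by -0.5 kcal/mol: from 65.5 kcal/mol to 65.0 kcal/mol. Eight of ten of the 143 steps of its class computed alike show a move between -1.0 kcal/mol and +0.3 kcal/mol, with a median of -0.3 kcal/mol: this step lies inside that span. The class's median move, -0.3 kcal/mol, is small: what counts on a next step of this class computed alike is the allowance: the barrier at B3LYP/def2-SVP with the median added came within 0.7 kcal/mol of the barrier at B3LYP-D3(BJ)/def2-SVP in eight of ten or more of these steps. This step's own sum, 65.2 kcal/mol, misses its barrier at B3LYP-D3(BJ)/def2-SVP by 0.2 kcal/mol: within the allowance; without the median added the miss is 0.5 kcal/mol; this step is itself among the 143 steps counted.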